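Reactant end first: two separate partners, `O=C(C#[N+][S-])C(F)(F)F` and `C/N=C/CCC#N`, with every bond as drawn there. The step, with labels on the reacting atoms, is `O=C(C(F)(F)F)[C:5]#[N+:1][S-:9].C/[N:3]=[CH:4]/CCC#N>>C[N:3]1[S:9][N:1]=[C:5](C(=O)C(F)(F)F)[C@@H:4]1CCC#N`. The step drawn here, read from left to right, is a 1,3-dipolar cycloaddition of a nitrile sulfide to an imine. This way round is computed here as a rival to the other one; whether partners of these two kinds take it in an experiment is not said here.

Reading the labelled form of the first partner, `O=C(C(F)(F)F)[C:5]#[N+:1][S-:9]`: C5 is joined by a triple bond to N1, which carries the formal plus charge, and N1 is joined to S9, which carries the formal minus charge. The other substituent on C5 is a carbonyl carbon bearing the trifluoromethyl group. So the chain C5, N1, S9 is the three-atom unit of the reaction.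

In the second partner, `C/[N:3]=[CH:4]/CCC#N`, N3 carries a methyl group and a double bond to C4. C4 carries one hydrogen and a side chain of two methylene groups ending in the cyano group. That double bond is the two-atom unit.

Now the right-hand side, `C[N:3]1[S:9][N:1]=[C:5](C(=O)C(F)(F)F)[C@@H:4]1CCC#N`. The product holds a five-membered ring. Going round it: N3, S9, N1, C5, C4, and back to N3. Two bonds form, C5-C4 and S9-N3. C4-N3 drops to a single bond. C5-N1 is drawn triple on the left and double on the right. The carbonyl group stays on C5, the side chain stays on C4, the methyl group stays on N3, and C4 is now a stereocentre.

Conventions for these notes: the level is B3LYP-D3(BJ)/def2-SVP in the gas phase and the energies are given in electronic energy, unless something else is named; a barrier is counted from the complex of the two partners. One more: by bond order is meant the Wiberg bond order in the IAO basis, by charge the IAO charge. The path runs in one stage.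

Where does the transition state lie? The transition state lies at 39% of the stretch of the path in which the bonds change. Judged by how far the bond changes have come at the transition state, 33% on average (under 40% early, over 60% late), the transition state is early; the per cent of the stretch says where it lies on the way, which is another measure.

How high does that transition state stand? The calculation gives a barrier of 18.1 kcal/mol in electronic energy above the complex of the two partners at B3LYP-D3(BJ)/def2-SVP in the gas phase. Right beside it comes a barrier of 20.6 kcal/mol in electronic energy above the complex of the two partners at ωB97M-V/def2-TZVP//B3LYP-D3(BJ)/def2-SVP in the gas phase.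

How far apart are C5 and C4, and S9 and N3, at the midpoint of the stretch? At 50% of the stretch of the path in which the bonds change the electronic energy at B3LYP-D3(BJ)/def2-SVP in the gas phase is 16.2 kcal/mol above the complex of the two partners, with C5-C4 at 1.93 Å (bond order 0.56), S9-N3 at 2.56 Å (0.41).

And how do C5-C4 and S9-N3 stand toward the close of the stretch? At 97% of that stretch the energy is -13.5 kcal/mol, with C5-C4 at 1.55 Å (bond order 0.95), S9-N3 at 2.00 Å (0.84).

Careful: the point at 97% of that stretch is not the path's end: its energy stands 8.7 kcal/mol above the minimum at the product end of the path. The whole step comes out with a -22.2 kcal/mol reaction energy in electronic energy between the minima at the two ends of the path at B3LYP-D3(BJ)/def2-SVP in the gas phase. This step's reaction energy is better taken from ωB97M-V/def2-TZVP, which on the same geometries gives -35.7 kcal/mol.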